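Which bonds have to be made and which have to be broken in `Br/[CH:5]=[CH:1]/[CH:6]=[CH2:7].O=C/[CH:3]=[CH:2]/c1ccco1>>O=C[C@H:3]1[C@H:5](Br)[CH:1]=[CH:6][CH2:7][C@@H:2]1c1ccco1`? Two have to be made, C7-C2 and C5-C3, and they close a new six-membered carbon ring in the product. Nothing on the drawing breaks outright. C1-C5 drops to a single bond, C7-C6 drops to a single bond, C2-C3 drops to a single bond, and C6-C1 rises to a double bond. What sits on these carbons? C5 carries the bromine, C3 the formyl group and C2 the furan ring.

The step drawn here, read from left to right, is a Diels-Alder reaction.

Where was the saddle point found? At B3LYP-D3(BJ)/def2-SVP in the gas phase: the saddle point and the minima on both sides were optimised there, and every other level you meet here is a single point on those geometries. At that saddle point the reacting atoms form a ring of six atoms, and its shape is exo, with the formyl group s-cis to the C2-C3 double bond.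

Three questions stay open for you. What does each other level do to the barrier of this one saddle point? How high is the barrier at each level? And what reaction energy belongs to each? One convention comes now: read every energy as electronic energy at B3LYP-D3(BJ)/def2-SVP in the gas phase unless the sentence names something else, and every barrier as measured from the separated molecules.

Take the shifts, and keep the basis set of the geometry's own level for three levels running. First, in electronic energy in the gas phase, the change from B3LYP-D3(BJ)/def2-SVP to B3LYP/def2-SVP//B3LYP-D3(BJ)/def2-SVP raises the barrier, counted from the separated molecules, by 12.9 kcal/mol. Next, in electronic energy in the gas phase, the change from B3LYP-D3(BJ)/def2-SVP to PBE0-D3(BJ)/def2-SVP//B3LYP-D3(BJ)/def2-SVP lowers the barrier, counted from the separated molecules, by 2.1 kcal/mol. And the third level on that basis set? In electronic energy in the gas phase, the change from B3LYP-D3(BJ)/def2-SVP to ωB97X-D/def2-SVP//B3LYP-D3(BJ)/def2-SVP raises the barrier, counted from the separated molecules, by 3.3 kcal/mol. Now you come to two levels that share a functional's name and differ in basis set. For the first of them, in electronic energy in the gas phase, the change from B3LYP-D3(BJ)/def2-SVP to M06-2X/6-31G(d)//B3LYP-D3(BJ)/def2-SVP raises the barrier, counted from the separated molecules, by 1.6 kcal/mol. For the second, in electronic energy in the gas phase, the change from B3LYP-D3(BJ)/def2-SVP to M06-2X/def2-TZVP//B3LYP-D3(BJ)/def2-SVP raises the barrier, counted from the separated molecules, by 5.7 kcal/mol.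

How high is the barrier itself? Start at the geometry's own level, where the calculation finds a barrier in electronic energy above the separated molecules at B3LYP-D3(BJ)/def2-SVP in the gas phase that comes to 12.9 kcal/mol. Then, in the order of the shifts, comes a barrier in electronic energy above the separated molecules at B3LYP/def2-SVP//B3LYP-D3(BJ)/def2-SVP in the gas phase that comes to 25.8 kcal/mol. After that you read a barrier in electronic energy above the separated molecules at PBE0-D3(BJ)/def2-SVP//B3LYP-D3(BJ)/def2-SVP in the gas phase that comes to 10.8 kcal/mol. The third level on that basis set brings a barrier in electronic energy above the separated molecules at ωB97X-D/def2-SVP//B3LYP-D3(BJ)/def2-SVP in the gas phase that comes to 16.2 kcal/mol. The pair with the shared name has a barrier in electronic energy above the separated molecules at M06-2X/6-31G(d)//B3LYP-D3(BJ)/def2-SVP in the gas phase that comes to 14.5 kcal/mol and a barrier in electronic energy above the separated molecules at M06-2X/def2-TZVP//B3LYP-D3(BJ)/def2-SVP in the gas phase that comes to 18.6 kcal/mol.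

Now the reaction energies, in the same order of levels. Where does the product side lie at each level? The geometry's own level has a reaction energy in electronic energy between the separate, relaxed molecules of the two sides at B3LYP-D3(BJ)/def2-SVP in the gas phase that comes to -37.5 kcal/mol. Then come a reaction energy in electronic energy between the separate, relaxed molecules of the two sides at B3LYP/def2-SVP//B3LYP-D3(BJ)/def2-SVP in the gas phase that comes to -24.1 kcal/mol and a reaction energy in electronic energy between the separate, relaxed molecules of the two sides at PBE0-D3(BJ)/def2-SVP//B3LYP-D3(BJ)/def2-SVP in the gas phase that comes to -47.1 kcal/mol. Next stand a reaction energy in electronic energy between the separate, relaxed molecules of the two sides at ωB97X-D/def2-SVP//B3LYP-D3(BJ)/def2-SVP in the gas phase that comes to -46.1 kcal/mol and a reaction energy in electronic energy between the separate, relaxed molecules of the two sides at M06-2X/6-31G(d)//B3LYP-D3(BJ)/def2-SVP in the gas phase that comes to -44.0 kcal/mol. The final level has a reaction energy in electronic energy between the separate, relaxed molecules of the two sides at M06-2X/def2-TZVP//B3LYP-D3(BJ)/def2-SVP in the gas phase that comes to -37.5 kcal/mol.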